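`C=C/[CH:1]=[N+:5](\C)[CH2-:3].CO[C:6]#[CH:7]`

Let us begin with the ring of five atoms in which the bonds change: C1, N5, C3, C6 and C7. We write the methoxy member on the board, `C=C/[CH:1]=[N+:5](\C)[CH2-:3].CO[C:6]#[CH:7]>>C=C[C@@H:1]1[N:5](C)[CH2:3][C:6](OC)=[CH:7]1`, and the methylthio member beside it, `C=C/[CH:1]=[N+:5](\C)[CH2-:3].CS[C:6]#[CH:7]>>C=C[C@H:1]1[N:5](C)[CH2:3][C:6](SC)=[CH:7]1`. C1 and C3 flank N5 in one partner; C6 and C7 are the two carbons of the triple bond in the other. C1-C7 forms, C3-C6 forms, and the ring closes; C1-N5 drops to a single bond, and C6-C7 to a double bond. One thing differs between the two drawings, the group on C6: a methoxy group, joined through oxygen, in one, and a methylthio group, joined through sulfur, in the other. That group sits directly on a reacting atom, one that takes on a new bond, while C7 carries a hydrogen. Two things are open for us. What does the swap do to the barrier? And what does it do to each new bond at the transition state?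

Before we write any energy down, we fix the convention: what follows is electronic energy at ωB97M-V/def2-TZVP on geometries from B3LYP-D3(BJ)/def2-SVP in the gas phase, with each barrier counted from the separated molecules, wherever nothing else is named. Now the swap itself: in the calculation, from the methoxy member to the methylthio member the barrier in electronic energy above the separated molecules at ωB97M-V/def2-TZVP//B3LYP-D3(BJ)/def2-SVP in the gas phase goes down by 3.1 kcal/mol, from -0.5 kcal/mol to -3.6 kcal/mol.

For the saddle points we also need our terms: the bond orders are of Wiberg's kind, in the IAO basis and the charges are IAO charges, at B3LYP-D3(BJ)/def2-SVP. We take the bonds one at a time. The group stands on C6. The next bond to ask about is C3-C6. How long is it in the two optimised structures? C3-C6 at the transition state of the methoxy member, 2.38 Å, is shorter than that bond at the transition state of the methylthio member, 2.49 Å. Then C1-C7, the new bond at the carbon bearing hydrogen: C1-C7 at the transition state of the methoxy member, 2.68 Å, is longer than that bond at the transition state of the methylthio member, 2.43 Å. Now we read each structure on its own. On the methoxy side, C3-C6 at the transition state of the methoxy member, 2.38 Å, is shorter than C1-C7, 2.68 Å. On the methylthio side, C3-C6 at the transition state of the methylthio member, 2.49 Å, is longer than C1-C7, 2.43 Å, and C1-C7 and C3-C6 are about equally far along at the transition state of the methylthio member.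

Where on the path do these structures stand? The transition state is early in both members. What charge sits on the two carbons of the triple bond? The charge on C6 at the transition state of the methoxy member, 0.12 e, is more positive than that at the transition state of the methylthio member, -0.24 e, and the charge on C7 at the transition state of the methylthio member, -0.28 e, is more positive than that at the transition state of the methoxy member, -0.37 e. At the two carbons flanking N5, the two members are about the same in the charge on C1 and the charge on C3, all at the transition state.

We turn now to the end of the step, where the ring stands closed in both products. Here the calculation finds that the reaction energy in electronic energy between the separate, relaxed molecules of the two sides at ωB97M-V/def2-TZVP//B3LYP-D3(BJ)/def2-SVP in the gas phase for the methoxy member, -94.4 kcal/mol, is lower than that for the methylthio member, -85.9 kcal/mol.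

Does the C3-C6 distance at the transition state go along with the barrier here?

In this pair the lower barrier in electronic energy above the separated molecules at ωB97M-V/def2-TZVP//B3LYP-D3(BJ)/def2-SVP in the gas phase goes with the longer C3-C6 distance at the transition state.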